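Student: If a paper quotes a barrier for this methyl shift, how far does the number depend on the level that was used?

Tutor: Let us start from the structures. The reactant is `C/[N:3]=[N:8]/[N:1](N)[CH3:4]`. It is a chain of nitrogen atoms. N3 carries a methyl group and is drawn with a double bond to N8. N8 is joined by a single bond to N1, and N1 bears two groups: an amino group and the methyl carbon C4. The product is `C[N-:3][N:8]([N:1]=[NH2+])[CH3:4]`. There C4 stands on N8, the middle nitrogen. So C4-N1 breaks and C4-N8 forms, a shift of the methyl group from one nitrogen to its neighbour. As drawn, N8-N3 drops to a single bond, N3 takes a formal negative charge, and the former amino nitrogen, now doubly bonded to N1, takes a formal positive one.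

The saddle point and the minima on both sides of it were optimised at B3LYP-D3(BJ)/def2-SVP; every other level is a single point on those geometries. Two questions are open. How high is the barrier at each level? And by how much does each level shift it against the geometry's own?

Before any energy, the convention: barriers are counted from the minimum at the reactant end of the path; unless something else is named they are given in electronic energy, in the gas phase, at B3LYP-D3(BJ)/def2-SVP.

Now the barriers, one level after another. In the calculation, on the geometries optimised at B3LYP-D3(BJ)/def2-SVP, the saddle point's and those of the minima on both sides, the barrier in electronic energy above the minimum at the reactant end of the path in the gas phase comes to 54.1 kcal/mol at B3LYP-D3(BJ)/def2-SVP, 54.6 kcal/mol at B3LYP/def2-SVP, 57.8 kcal/mol at M06-2X/def2-TZVP and 57.5 kcal/mol at ωB97M-V/def2-TZVP.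

The reaction energies come next. At the geometry's own level the step has a reaction energy of 5.9 kcal/mol in electronic energy between the minima at the two ends of the path at B3LYP-D3(BJ)/def2-SVP in the gas phase. The single points then yield a reaction energy of 6.6 kcal/mol in electronic energy between the minima at the two ends of the path at B3LYP/def2-SVP//B3LYP-D3(BJ)/def2-SVP in the gas phase. Next comes a reaction energy of 8.5 kcal/mol in electronic energy between the minima at the two ends of the path at M06-2X/def2-TZVP//B3LYP-D3(BJ)/def2-SVP in the gas phase. The fourth value is a reaction energy of 9.1 kcal/mol in electronic energy between the minima at the two ends of the path at ωB97M-V/def2-TZVP//B3LYP-D3(BJ)/def2-SVP in the gas phase.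

Then the shifts of the barrier, in the same order of levels. Set against B3LYP-D3(BJ)/def2-SVP, B3LYP/def2-SVP//B3LYP-D3(BJ)/def2-SVP moves the barrier, counted from the minimum at the reactant end of the path, by 0.4 kcal/mol, which counts as about the same, both in electronic energy in the gas phase. Set against B3LYP-D3(BJ)/def2-SVP, M06-2X/def2-TZVP//B3LYP-D3(BJ)/def2-SVP raises the barrier, counted from the minimum at the reactant end of the path, by 3.7 kcal/mol, both in electronic energy in the gas phase. Set against B3LYP-D3(BJ)/def2-SVP, ωB97M-V/def2-TZVP//B3LYP-D3(BJ)/def2-SVP raises the barrier, counted from the minimum at the reactant end of the path, by 3.4 kcal/mol, both in electronic energy in the gas phase.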